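Which groups sit on the reacting atoms? The diazo compound `CC[CH:2]=[N+:9]=[N-:6]` has an ethyl group and one hydrogen on C2, and C2 is double-bonded to N9, which carries a formal positive charge; N6, at the end of the chain, carries a formal negative charge. The thioaldehyde `C[CH:7]=[S:3]` has a methyl group and one hydrogen on C7, and C7 is double-bonded to S3.

What stands on the product side? It is one molecule, `CC[C@H:2]1[N:9]=[N:6][C@H:7](C)[S:3]1`, a ring of five atoms running C2, N9, N6, C7, S3, with a double bond between N9 and N6.

The step drawn here, read from left to right, is a 1,3-dipolar cycloaddition of a diazo compound to a thiocarbonyl group.

Which bonds are new? C2-S3 forms, joining the carbon of the diazo compound to the sulfur of the thioaldehyde, and N6-C7 forms, joining the terminal nitrogen to the thioaldehyde carbon.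

Which bonds are gone? C2-N9 drops to a single bond, and S3-C7 drops to a single bond. The formal charges on N9 and N6 are gone from the drawing.

What is new at C2 and C7? Each has four different partners and is drawn as a stereocentre with a defined configuration.

Reaction energies are differences between the separate, relaxed molecules of the two sides; electronic energies in the gas phase are used throughout; both levels are run on one set of geometries, from B3LYP-D3(BJ)/def2-SVP.

This step's reaction energy is -38.8 kcal/mol at M06-2X/def2-TZVP and -41.5 kcal/mol at ωB97M-V/def2-TZVP: the reaction energy shifts by -2.7 kcal/mol.

Over 71 counted steps of this class, the median shift is -3.3 kcal/mol and eight of ten fall between -4.0 kcal/mol and -2.6 kcal/mol; this step is among those counted and lies inside that span.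

For a further step of this class, the reaction energy at ωB97M-V/def2-TZVP is estimated as the one at M06-2X/def2-TZVP less 3.3 kcal/mol, with a margin of 0.7 kcal/mol, as far as that span reaches from the median; the margin tells how well the one level can stand in for the other in this class, not how accurate either is.

Worked on this step, -38.8 kcal/mol less 3.3 kcal/mol makes -42.1 kcal/mol; the calculation at ωB97M-V/def2-TZVP has -41.5 kcal/mol, 0.6 kcal/mol away, inside the margin.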